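Question: follow the cycloaddition `C[N-:2][N+:7]#[C:5]C(F)(F)F.CC(=O)O[CH:4]=[CH2:9]>>CC(=O)O[C@@H:4]1[C:5](C(F)(F)F)=[N:7][N:2](C)[CH2:9]1` along its computed path and say where the transition state lies, what its barrier is, and in what manner the bonds change.

The reacting atoms form a ring of five: N2, N7 and C5 from `C[N-:2][N+:7]#[C:5]C(F)(F)F`, and C4 and C9 from `CC(=O)O[CH:4]=[CH2:9]`. In the first partner N2 carries a methyl group and a formal negative charge, N7 carries a formal positive charge, and C5 bears the trifluoromethyl group. In the second partner C4 is the alkene carbon that holds the acetoxy group, and C9 is the methylene end. The product `CC(=O)O[C@@H:4]1[C:5](C(F)(F)F)=[N:7][N:2](C)[CH2:9]1` shows what has to happen. C5-C4 forms, and N2-C9 forms, so the ring closes at both ends of the three-atom unit. C5-N7, drawn as a triple bond in the reactant, is a double bond in the product. C4-C9 drops to a single bond. The carbon with the trifluoromethyl group ends up next to the carbon with the acetoxy group, and the methylated nitrogen ends up next to the methylene carbon.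

Three things are open. Where on the path does the transition state lie? How high is it? Do the bond changes come in one stage or in several?

Two conventions are needed to read what comes next. On energies, barriers are counted from the complex of the two partners; unless something else is named they are given in electronic energy, in the gas phase, at B3LYP-D3(BJ)/def2-SVP. On bonding, the bond orders are of Wiberg's kind, in the IAO basis.

The place to look at is the top of the energy profile, and there the two gaps that must close, one at each end of the alkene. In the calculation, 35% into the stretch of the path in which the bonds change, the electronic energy at B3LYP-D3(BJ)/def2-SVP in the gas phase stands at 8.9 kcal/mol above the complex of the two partners; C5-C4 is 2.31 Å long (bond order 0.25), N2-C9 is 2.41 Å long (0.22). As to the position of the saddle point, judged by how far the bond changes have come, the transition state is early. The height of the climb is a barrier of 8.9 kcal/mol in electronic energy above the complex of the two partners at B3LYP-D3(BJ)/def2-SVP in the gas phase. A single-point energy on the same geometry yields a barrier of 11.2 kcal/mol in electronic energy above the complex of the two partners at ωB97M-V/def2-TZVP//B3LYP-D3(BJ)/def2-SVP in the gas phase.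

Next comes the manner of the change. For the two new bonds, C5-C4 reaches half of its change at 52% of the stretch of the path in which the bonds change, and N2-C9 reaches half of its change at 55% of that stretch. On the shape of the whole process, along the path the bonds change in one stage.

What remains is the product end of the stretch. The things to look at there are again the two ring-closing contacts, now to be held against the lengths of ordinary single bonds, and the energy relative to the starting complex. According to the computed path, 97% into the stretch of the path in which the bonds change, the electronic energy at B3LYP-D3(BJ)/def2-SVP in the gas phase stands at 43.0 kcal/mol below the complex of the two partners; C5-C4 is 1.62 Å long (bond order 0.94), N2-C9 is 1.67 Å long (0.89).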